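`[CH:7]#[N+:8][CH2-:6].CO/[CH:4]=[CH:3]/C=O>>CO[C@H:4]1[CH:7]=[N:8][CH2:6][C@@H:3]1C=O`

`[CH:7]#[N+:8][CH2-:6].CC/[CH:4]=[CH:3]/C=O>>CC[C@@H:4]1[CH:7]=[N:8][CH2:6][C@H:3]1C=O`

The two reactions shown share their class: either one, taken from left to right as drawn, is a 1,3-dipolar cycloaddition of a nitrile ylide to an alkene.

One group is changed between the two structures: a methoxy group in the methoxy member, an ethyl group in the ethyl member. Each left-hand side holds two separate molecules. One is the nitrile ylide, a chain of C7, N8 and C6 with a triple bond at the C7 end, a positive formal charge on N8 and a negative one on the methylene end C6. The other is an alkene with the double bond C4-C3 and a formyl group on C3. Each right-hand side is one molecule, a five-membered ring of C4, C7, N8, C6 and C3. The new bonds are C7-C4 and C6-C3. C4-C3 drops to a single bond. The carbon-nitrogen triple bond of the ylide is a double bond in the ring, and the formal charges are gone. The changed group sits on C4 on both sides, directly on an atom whose bonds change: an alkene carbon on the left, a ring carbon on the right.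

Right-hand side less left-hand side, taken between the separate, relaxed molecules of the two sides: that is either member's reaction energy; lower means more negative or less positive, and a lower member is named only where the two differ by more than 1.0 kcal/mol; the same structures, those optimised in the gas phase, are used in both media; only the medium changes; the reaction energies stay electronic and at B3LYP-D3(BJ)/def2-SVP.

Taken in the gas phase, the reaction energy is -57.4 kcal/mol in the methoxy member's case and -65.2 kcal/mol in the ethyl member's; the two differ by 7.8 kcal/mol, with the ethyl member the lower.

The reaction energies in a conductor-like polarizable continuum model of acetonitrile are -55.0 kcal/mol (the methoxy member) and -64.1 kcal/mol (the ethyl member), so that the ethyl member lies 9.1 kcal/mol lower.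

Run the ethyl member's reaction forwards and the methoxy member's backwards, on paper: the energy of that exchange is the ethyl member's reaction energy less the methoxy member's.

On going from the gas phase to the conductor-like model of acetonitrile the reaction energy of the methoxy member shifts by +2.4 kcal/mol, the one of the ethyl member by +1.1 kcal/mol; with its sign, the difference is -7.8 kcal/mol before and -9.1 kcal/mol after the change, 1.3 kcal/mol apart.

For 328 counted pairs from 315 reactions of the class, the median sizes are 0.5 kcal/mol for the shift of a reaction energy and 0.4 kcal/mol for the change of a difference; in eight pairs out of ten the change stays at 0.7 kcal/mol or less; a lower member can be named in the gas phase in 225 pairs: in the conductor-like model of acetonitrile the same member is lower in 216, the other in none, and the call is too close in 9; this pair is one of the pairs counted for the class.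

In the case of one more pair from this class, take the difference in the conductor-like model of acetonitrile to be its value in the gas phase: within 0.7 kcal/mol of that value eight times out of ten; the lower member stays the lower in 216 of 225 pairs that can be ranked; a difference changes by 0.4 kcal/mol in the median, a reaction energy on its own shifts by 0.5 kcal/mol: more, though not twice as much; the accuracy of the continuum model is not what these counts test.

Held against that rule, this pair's difference changes by 1.3 kcal/mol, outside the rule's 0.7 kcal/mol; the ethyl member stays the lower member, in the gas phase and in the conductor-like model of acetonitrile.

How often such an estimate holds was counted on some computed cases of the class; for further cases it may hold less often.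

On the same geometries the more reliable ωB97M-V/def2-TZVP gives gas-phase reaction energies of -65.3 kcal/mol for the methoxy member and -72.1 kcal/mol for the ethyl member.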